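The diene `Br/[CH:6]=[CH:9]/[CH:1]=[CH2:5]` is a chain of four carbons, C5, C1, C9 and C6, drawn with double bonds C5-C1 and C9-C6. C5 is an unsubstituted methylene end, and C6 bears the bromine atom. The partner `O=C1OC(=O)[CH:4]=[CH:3]1` is a five-membered cyclic anhydride. Its ring alkene C3-C4 stands between two carbonyl groups, one attached to C3 and one to C4. In the addition C5-C3 forms and C6-C4 forms. C5-C1, C9-C6 and C3-C4 each drop to a single bond, while C1-C9 rises to a double bond. The result is a cyclohexene fused to the anhydride ring along C3-C4.

The changing bonds are the same whichever way the two molecules meet, and the reacting atoms form a ring of six atoms at the transition state. The fork lies in the mutual orientation of the partners, and the two paths go by the names exo and endo. The exo path ends at `O=C1OC(=O)[C@@H:3]2[CH2:5][CH:1]=[CH:9][C@@H:6](Br)[C@H:4]12` and the endo path at `O=C1OC(=O)[C@@H:3]2[CH2:5][CH:1]=[CH:9][C@H:6](Br)[C@H:4]12`. These two products differ only in the configuration at C6, the carbon that carries the bromine, relative to the ring-fusion carbons C3 and C4.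

From the structures alone, the forecaster reasoned that the two carbonyl carbons of the anhydride could interact with the inner diene carbons C9 and C1 in the endo arrangement. The forecaster expected that this extra contact would put the endo barrier below the exo barrier. The forecaster thought that the bromine on C6 would point outward in both arrangements and would therefore separate the two paths only slightly. It reasoned that some repulsion between the halogen and a nearby carbonyl oxygen might trim the endo advantage, and that attraction between the bromine and the anhydride ring should partly restore it. The gap was therefore expected to be somewhat reduced relative to that of an unsubstituted diene.

A convention for the energies comes in at this point: unless something else is named, an energy here is an electronic energy at ωB97M-V/def2-TZVP on geometries from B3LYP-D3(BJ)/def2-SVP in the gas phase, and a barrier is counted from the separated molecules. On the order of the two barriers, the blind forecast that the endo path would have the lower barrier holds: the barrier in electronic energy above the separated molecules at ωB97M-V/def2-TZVP//B3LYP-D3(BJ)/def2-SVP in the gas phase on the exo path, 16.4 kcal/mol, is higher than that on the endo path, 14.1 kcal/mol. The blind forecast of 2.0 kcal/mol for the gap by which the endo path would lie below the other, both barriers taken in electronic energy above the separated molecules at ωB97M-V/def2-TZVP//B3LYP-D3(BJ)/def2-SVP in the gas phase, came out 0.3 kcal/mol too small, which counts as a hit.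

From the common zero of the two separate reactants, the barrier in electronic energy above the separated molecules at ωB97M-V/def2-TZVP//B3LYP-D3(BJ)/def2-SVP in the gas phase of the endo path lies 2.3 kcal/mol below that of the exo path. In the calculation the endo path is favoured over the exo path, of the paths computed.

What sets the two saddle points apart is the next question, and it calls for charges and bond orders: charges are IAO charges and bond orders are Wiberg bond orders in the IAO basis, at B3LYP-D3(BJ)/def2-SVP. The transition state is early in both paths. A look at the reacting atoms one by one finds that the two paths are about the same in the mean share of their change in bond order that the two forming bonds have made, the charge on C5, the charge on C6, the charge on C3, the charge on C4 and the synchronicity, all at the transition state.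

On the product side the two diastereomers can be set against each other as well: the reaction energy in electronic energy between the separate, relaxed molecules of the two sides at ωB97M-V/def2-TZVP//B3LYP-D3(BJ)/def2-SVP in the gas phase on the endo path, -46.2 kcal/mol, is higher than that on the exo path, -48.2 kcal/mol. With the energies taken at the level of the geometries themselves, the barrier in electronic energy above the separated molecules at B3LYP-D3(BJ)/def2-SVP in the gas phase on the exo path, 9.3 kcal/mol, is higher than that on the endo path, 6.9 kcal/mol.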